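`CO[C:8](=O)[CH-:2][N+:3](C)(C)[CH2:9][C:7](F)=[CH2:1]>>CO[C:8](=O)[C@H:2]([CH2:1][C:7](F)=[CH2:9])[N:3](C)C`

`CO[C:8](=O)[CH-:2][N+:3](C)(C)[CH2:9][C:7](Cl)=[CH2:1]>>CO[C:8](=O)[C@H:2]([CH2:1][C:7](Cl)=[CH2:9])[N:3](C)C`

As drawn, from left to right, either reaction is a [2,3]-sigmatropic rearrangement of an allylic sulfonium or ammonium ylide.

The fluoro member and the chloro member share one frame. Each starts from an ammonium ylide: N3 carries the positive charge, two methyl groups, the allylic carbon C9 and the carbanion carbon C2. C2 holds one hydrogen and the methyl ester, whose carbonyl carbon is C8. From C9 the chain runs on to C7, and C7 is double-bonded to the terminal methylene carbon C1. In both reactions C1-C2 forms and C9-N3 breaks. C7-C9 rises to a double bond, and C1-C7 drops to a single bond. The one group that changes sits on C7: fluorine in the fluoro member, chlorine in the chloro member. Neither the bond that forms nor the bond that breaks ends on C7; the group stands on the central carbon of the allyl unit, next to C1, which gains a bond, and next to C9, which loses one. Each product is a neutral tertiary amine. N3 keeps its two methyl groups and stays on C2, which now also carries the hydrogen, the methyl ester and a new arm through C1. That arm runs to C7, still bearing its fluorine or chlorine, and ends in the terminal methylene carbon C9.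

A barrier means, for both members, the height above the reactant at its lowest located minimum; every barrier below is an electronic energy at B3LYP-D3(BJ)/def2-SVP; the geometries come from the gas phase for both media; which barrier is the lower is said only for gaps over 1.0 kcal/mol.

The barriers in the gas phase are 10.5 kcal/mol for the fluoro member and 9.9 kcal/mol for the chloro member; at 0.6 kcal/mol apart the two are too close to call.

The fluoro member comes to a barrier of 10.6 kcal/mol in a conductor-like polarizable continuum model of acetonitrile, the chloro member to one of 9.5 kcal/mol; between the two lies a gap of 1.1 kcal/mol, the chloro member being the lower.

Between the gas phase and the conductor-like model of acetonitrile the two barriers move by +0.1 kcal/mol (the fluoro member) and -0.4 kcal/mol (the chloro member); with its sign, as the chloro member's barrier less the fluoro member's, the gap reads -0.6 kcal/mol and then -1.1 kcal/mol: a move of 0.5 kcal/mol.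

For the 30 pairs counted in this class, which 38 reactions make up, the median size of a barrier's move is 0.9 kcal/mol, that of a gap's move 0.8 kcal/mol; 1.8 kcal/mol or less is the move of eight gaps in ten; of the 15 pairs with a called gap in the gas phase the order is the same in the conductor-like model of acetonitrile for 10, the other way round for none and too close to call for 5; this pair is among those counted.

With a further pair of the class in view, the gap in the conductor-like model of acetonitrile is usually found within 1.8 kcal/mol of the gap in the gas phase; a single barrier moves further, though by less than twice as much: 0.9 kcal/mol in the median against 0.8 kcal/mol; how true the continuum model is lies outside these numbers.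

This pair's gap moves by 0.5 kcal/mol, within the allowance of 1.8 kcal/mol; and an order that cannot be called in the gas phase is called in the conductor-like model of acetonitrile: the lower barrier is the chloro member's.

How often such an estimate holds was counted on some computed cases of the class; for further cases it may hold less often.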